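`[CH:1]#[N+:3][CH2-:8].COc1ccccc1[C:4]#[C:5]C>>COc1ccccc1[C:4]1=[C:5](C)[CH:1]=[N:3][CH2:8]1`

`C[C:1]#[N+:3][CH2-:8].COc1ccccc1[C:4]#[C:5]C>>COc1ccccc1[C:4]1=[C:5](C)[C:1](C)=[N:3][CH2:8]1`

The two reactions drawn here belong to one class: read from left to right, each is a 1,3-dipolar cycloaddition of a nitrile ylide to an alkyne.

A single group separates the two structures: C1 of the nitrile ylide carries a hydrogen atom in the hydrogen member and a methyl group in the methyl member. Both reactions use the same alkyne. The ylide is a chain of three atoms, C1, N3 and C8, drawn with a triple bond between C1 and N3, a formal positive charge on N3 and a formal negative charge on C8, its methylene end. In the alkyne, C4 and C5 are the triple-bonded carbons: C5 bears a methyl group, and C4 bears a benzene ring with a methoxy group on the adjacent ring position. In each member two new bonds form, C1-C5 and C8-C4, and no bond breaks. C5-C4 drops to a double bond. The changed group stands on C1, one of the reacting atoms and the ylide end of the new bond C1-C5. Each product is a neutral five-membered ring of four carbons and one nitrogen, closed through C4, C5, C1, N3 and C8. It has a double bond between C4 and C5, another between C1 and N3, and a methylene group at C8, linking N3 to C4. The methoxyphenyl group remains on C4 and the methyl group on C5.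

At 1.0 kcal/mol or less a gap counts as too close to call; every barrier below is an electronic energy in the gas phase; the geometries come from B3LYP-D3(BJ)/def2-SVP for both levels; for either member a barrier is the height above the separated molecules.

At B3LYP-D3(BJ)/def2-SVP one finds a barrier of 7.4 kcal/mol for the hydrogen member and of 6.2 kcal/mol for the methyl member; the gap is 1.2 kcal/mol, and the lower barrier is the methyl member's.

At B3LYP-D3(BJ)/def2-TZVP, the hydrogen member has a barrier of 9.3 kcal/mol and the methyl member one of 8.3 kcal/mol, a gap of 1.0 kcal/mol: too close to call.

The hydrogen member's barrier moves by +1.9 kcal/mol from B3LYP-D3(BJ)/def2-SVP to B3LYP-D3(BJ)/def2-TZVP, the methyl member's by +2.1 kcal/mol; taken as the methyl member's barrier less the hydrogen member's, the gap is -1.2 kcal/mol at B3LYP-D3(BJ)/def2-SVP and -1.0 kcal/mol at B3LYP-D3(BJ)/def2-TZVP, a move of 0.2 kcal/mol.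

Over 136 counted pairs, made of 153 reactions of this class, by size, the median move is 1.6 kcal/mol for a barrier and 0.3 kcal/mol for a gap, and eight gaps of ten move by 0.6 kcal/mol or less; of the 99 pairs whose gap is called at B3LYP-D3(BJ)/def2-SVP, the order at B3LYP-D3(BJ)/def2-TZVP is the same in 87, the reverse in none and too close to call in 12; this pair is one of those counted.

Turning to a further pair of the class, the estimate of the gap at B3LYP-D3(BJ)/def2-TZVP is the gap at B3LYP-D3(BJ)/def2-SVP, to within 0.6 kcal/mol in eight cases of ten; a single barrier is another matter: its median move, 1.6 kcal/mol, is at least twice the gap's, 0.3 kcal/mol; the 0.6 kcal/mol comes from the spread of the gaps' moves and says nothing of the error of either level.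

This pair's gap moves by 0.2 kcal/mol, within the allowance of 0.6 kcal/mol; the order of the two is called at B3LYP-D3(BJ)/def2-SVP and too close to call at B3LYP-D3(BJ)/def2-TZVP.

How often such an estimate holds was counted on some computed cases of the class; for further cases it may hold less often.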